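Start with what sits on the reacting atoms, as drawn in `COC(=O)C[N+:7](=[CH2:1])[O-:5].C[CH:3]=[CH2:8]>>COC(=O)C[N:7]1[CH2:1][C@@H:3](C)[CH2:8][O:5]1`. What do you see on the left-hand molecule? C1 is a methylene end, double-bonded to N7, and N7 also carries O5 and a methylene bearing the ester group. And on the alkene? C3 bears a methyl group, and C8 is a methylene end.

As drawn, from left to right, this step is a 1,3-dipolar cycloaddition of a nitrone to an alkene.

Which bonds change as drawn? C1-C3 forms and O5-C8 forms. C1-N7 drops to a single bond, and C3-C8 drops to a single bond. The drawn product holds a ring of five atoms: N7, C1, C3, C8 and O5.

What would you expect from these structures alone? The forecaster thought that the unsubstituted C1 would be small and reactive. The ester group one carbon away from N7 should change the picture only mildly. The forecaster reasoned that the methyl group on C3 would add some cost beside the forming bond, and that the barrier should stand somewhat above that of an unsubstituted alkene. On the energy of the whole step, the forecaster reasoned that two new sigma bonds should release energy at the expense of a carbon-nitrogen pi bond and a carbon-carbon pi bond. The forecaster also thought that ring closure and lost conjugation at the nitrone would temper that release.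

So how high is the barrier? What follows is electronic energy at ωB97M-V/def2-TZVP on geometries from B3LYP-D3(BJ)/def2-SVP in the gas phase, with each barrier counted from the separated molecules, wherever nothing else is named. The calculation finds a barrier of 14.2 kcal/mol at ωB97M-V/def2-TZVP//B3LYP-D3(BJ)/def2-SVP in the gas phase, in electronic energy, above the separated molecules. The blind forecast of 17.0 kcal/mol for the barrier in electronic energy above the separated molecules at ωB97M-V/def2-TZVP//B3LYP-D3(BJ)/def2-SVP in the gas phase turned out 2.8 kcal/mol too high.

Now, where do you start counting? You have two candidates: the separated molecules and the complex of the two partners. From the complex, the climb comes to a barrier of 19.1 kcal/mol at ωB97M-V/def2-TZVP//B3LYP-D3(BJ)/def2-SVP in the gas phase, in electronic energy, above the complex of the two partners. How far apart do the two zeros lie on the level of the geometries? Counted from the complex of the two partners the barrier in electronic energy at B3LYP-D3(BJ)/def2-SVP in the gas phase is 7.4 kcal/mol higher than counted from the separated molecules. The depth of the complex is no sharp number here: in a double-zeta basis close partners borrow each other's basis functions, and that lowers both the complex and the transition state by a few kcal/mol against the separated molecules.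

Next, keep the geometries and change the method. What happens to the count? The barrier in electronic energy above the separated molecules in the gas phase, always with the saddle point and the minima on both sides as optimised at B3LYP-D3(BJ)/def2-SVP, comes to 8.5 kcal/mol at B3LYP-D3(BJ)/def2-SVP, 14.7 kcal/mol at B3LYP/6-31G(d), 7.6 kcal/mol at B3LYP-D3(BJ)/6-31G(d), 11.1 kcal/mol at PBE0-D3(BJ)/def2-TZVP and 14.2 kcal/mol at ωB97M-V/def2-TZVP. How far does each one move from the reference? With B3LYP-D3(BJ)/def2-SVP as the reference, B3LYP/6-31G(d)//B3LYP-D3(BJ)/def2-SVP gives a barrier, counted from the separated molecules, that is 6.2 kcal/mol higher, in electronic energy in the gas phase. Next, with B3LYP-D3(BJ)/def2-SVP as the reference, PBE0-D3(BJ)/def2-TZVP//B3LYP-D3(BJ)/def2-SVP gives a barrier, counted from the separated molecules, that is 2.6 kcal/mol higher, in electronic energy in the gas phase. Lastly, with B3LYP-D3(BJ)/def2-SVP as the reference, B3LYP-D3(BJ)/6-31G(d)//B3LYP-D3(BJ)/def2-SVP moves the barrier, counted from the separated molecules, by no more than 0.9 kcal/mol, in electronic energy in the gas phase: the two values count as about the same.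

What about a continuum around the molecules? Take toluene first: the barrier, counted from the separated molecules, rises by 2.0 kcal/mol on the way from the gas phase into a conductor-like polarizable continuum model of toluene, at B3LYP-D3(BJ)/def2-SVP, in electronic energy; the barrier, counted from the separated molecules, rises by 2.1 kcal/mol on the way from the gas phase into the SMD (solvation model based on density) continuum model of toluene, at B3LYP-D3(BJ)/def2-SVP, in electronic energy. Then take acetonitrile: the barrier, counted from the separated molecules, rises by 3.8 kcal/mol on the way from the gas phase into a conductor-like polarizable continuum model of acetonitrile, at B3LYP-D3(BJ)/def2-SVP, in electronic energy; the barrier, counted from the separated molecules, rises by 3.5 kcal/mol on the way from the gas phase into the SMD (solvation model based on density) continuum model of acetonitrile, at B3LYP-D3(BJ)/def2-SVP, in electronic energy.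

Where does the step lead you?

The step has a reaction energy of -24.1 kcal/mol at B3LYP-D3(BJ)/def2-SVP in the gas phase, in electronic energy, between the minima at the two ends of the path. The calculation reaches a reaction energy of -29.8 kcal/mol at ωB97M-V/def2-TZVP//B3LYP-D3(BJ)/def2-SVP in the gas phase, in electronic energy, between the minima at the two ends of the path. It also returns a reaction energy of -35.2 kcal/mol at ωB97M-V/def2-TZVP//B3LYP-D3(BJ)/def2-SVP in the gas phase, in electronic energy, between the separate, relaxed molecules of the two sides. The blind forecast of -28.0 kcal/mol for the reaction energy in electronic energy between the separate, relaxed molecules of the two sides at ωB97M-V/def2-TZVP//B3LYP-D3(BJ)/def2-SVP in the gas phase turned out 7.2 kcal/mol too high.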